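`COC(=O)c1ccc([S@:9]([CH2:8][CH3:2])=[O:4])cc1`

Which bonds have to be made and broken, H2-O4 made, H2-C2 and C8-S9 broken, in `COC(=O)c1ccc([S@:9]([CH2:8][CH3:2])=[O:4])cc1>>[CH2:2]=[CH2:8].COC(=O)c1ccc([S:9][OH:4])cc1`, and how high is the barrier of the step?

The step drawn here, read from left to right, is a sulfoxide syn elimination.

The reactant, `[CH3:2][CH2:8][S@:9](=[O:4])c1ccc(C(=O)OC)cc1`, is an aryl ethyl sulfoxide and the only molecule on the left. Its sulfur, S9, carries three groups as drawn: O4, joined by a double bond; the ethyl group, attached through its methylene carbon C8; and a benzene ring. S9 is drawn with a defined configuration. The ethyl group ends in the methyl carbon C2, which bears H2 and two further hydrogens, and C8 bears two hydrogens of its own. The carbon chain holds no other substituent. O4 and H2 belong to the same molecule and are linked through S9, C8 and C2, so no second molecule takes part. The benzene ring has a methyl ester at the position para to sulfur, and no bond of the ring or of the ester group changes in this step.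

Five bonds change. H2-C2 breaks and H2-O4 forms. C8-S9 breaks, C2-C8 rises to a double bond, and S9-O4 drops to a single bond. Two molecules stand on the right. One is ethene, `[CH2:2]=[CH2:8]`, in which the new double bond joins C2 and C8, each with two hydrogens. The other is the aryl sulfenic acid `COC(=O)c1ccc([S:9][OH:4])cc1`, in which S9 now bears only the benzene ring and O4, drawn with a single bond, and O4 bears the former H2 as a new hydroxyl group.

Both barriers count from the reactant at its lowest located minimum, at B3LYP-D3(BJ)/def2-SVP in the gas phase, with geometries and harmonic frequencies of that level; in this class one molecule passes through the saddle point. Zero-point energy is what a molecule's vibrations keep at absolute zero; a barrier takes in its change from starting point to saddle point. This reaction's barrier: 23.2 kcal/mol in electronic energy, 19.5 kcal/mol with zero-point energy; the correction is -3.7 kcal/mol. In the 66 reactions counted for this class the median correction is -4.0 kcal/mol, four in five from -4.3 kcal/mol to -3.6 kcal/mol. Among these reactions a correction of -4.0 kcal/mol brought the electronic barrier to the one with zero-point energy, within a margin of 0.4 kcal/mol, in at least four cases in five. For this reaction the median correction gives 19.2 kcal/mol, the computed barrier 19.5 kcal/mol: a gap of 0.3 kcal/mol, inside the margin. On the same geometries the more reliable ωB97M-V/def2-TZVP gives this step an electronic barrier of 35.4 kcal/mol.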